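`CC(C)[C:6]([C:5]1=[C:9]([CH3:1])CCC1)=[O:3]>>CC(C)/[C:6](=[C:5]1\CCC[C:9]1=[CH2:1])[OH:3]`

`N#C[C:6]([C:5]1=[C:9]([CH3:1])CCC1)=[O:3]>>N#C/[C:6](=[C:5]1\CCC[C:9]1=[CH2:1])[OH:3]`

Each of the two reactions drawn here, read from left to right, is a [1,5] sigmatropic shift of hydrogen from a methyl group, cis to the carbonyl group, to the oxygen of an enone or enal, giving a dienol.

One swap separates the two structures: the group on C6 is isopropyl in the isopropyl member and cyano in the cyano member. Everything else in the two drawings is identical. Each reactant is built on a five-membered carbon ring with one double bond in the ring. That double bond is C9-C5. C9 carries the methyl carbon C1, which holds H1. C5 carries the carbonyl carbon C6, double-bonded to O3. For both members, H1-O3 forms and H1-C1 breaks. The remaining drawn change runs along the chain C1, C9, C5, C6, O3: C1-C9 rises to a double bond, C9-C5 drops to a single bond, C5-C6 rises to a double bond, and C6-O3 drops to a single bond. Position of the swap: the changed group is bonded straight to C6, the atom in both C5-C6 and C6-O3, and C6 is next to O3, the atom that takes up H1. The bond from C6 to the group is drawn alike on both sides. Products: each is a dienol, with a methylene end at C1, a double bond from the ring atom C5 to C6, and a hydroxyl group on C6 beside the isopropyl or cyano group.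

Which barrier is the lower is said only for gaps over 1.0 kcal/mol; both media use one set of geometries, optimised in the gas phase; the two barriers have the same kind of zero: the reactant at its lowest located minimum; the kind of energy and the level stay the same throughout: electronic energy, at B3LYP-D3(BJ)/def2-SVP.

In the gas phase, the isopropyl member has a barrier of 29.2 kcal/mol and the cyano member one of 28.1 kcal/mol: the cyano member has the lower barrier, by 1.1 kcal/mol.

The barriers in a conductor-like polarizable continuum model of acetonitrile are 30.5 kcal/mol for the isopropyl member and 28.4 kcal/mol for the cyano member; between the two lies a gap of 2.1 kcal/mol, the cyano member being the lower.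

From the gas phase to the conductor-like model of acetonitrile the isopropyl member's barrier moves by +1.3 kcal/mol and the cyano member's by +0.3 kcal/mol; taken as the cyano member's barrier less the isopropyl member's, the gap is -1.1 kcal/mol in the gas phase and -2.1 kcal/mol in the conductor-like model of acetonitrile, a move of 1.0 kcal/mol.

Over 93 counted pairs, made of 86 reactions of this class, a barrier's move has a median size of 1.1 kcal/mol, a gap's move one of 0.1 kcal/mol, and eight of ten gaps move by no more than 0.4 kcal/mol; among the 36 pairs with a called gap in the gas phase the order is the same in the conductor-like model of acetonitrile for 30, the other way round for none and too close to call for 6; this pair is one of those counted.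

Where a further pair of the class comes in, the estimate of the gap in the conductor-like model of acetonitrile is the gap in the gas phase, to within 0.4 kcal/mol in eight cases of ten; a single barrier is another matter: its median move, 1.1 kcal/mol, is at least twice the gap's, 0.1 kcal/mol; none of these numbers says how accurate the continuum model is.

The gap of this pair moves by 1.0 kcal/mol, which lies beyond the 0.4 kcal/mol that covers eight cases of ten; the order of the two holds, with the cyano member the lower in the gas phase as in the conductor-like model of acetonitrile.

How often such an estimate holds was counted on some computed cases of the class; for further cases it may hold less often.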